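Start with the groups that sit at the reacting atoms, here in the reaction as drawn: `C[N-:6][N+:4]#[C:7]C(F)(F)F.O=C(C(F)(F)F)[CH:9]=[CH2:2]>>C[N:6]1[N:4]=[C:7](C(F)(F)F)[C@H:9](C(=O)C(F)(F)F)[CH2:2]1`. The step drawn here, read from left to right, is a 1,3-dipolar cycloaddition of a nitrile imine to an alkene.

What do you have on the left? The nitrile imine, `C[N-:6][N+:4]#[C:7]C(F)(F)F`, offers a chain of three atoms: N6, N4 and C7. N6 carries a methyl group and the formal negative charge. N4 stands in the middle of the chain and carries the formal positive charge. C7 carries a trifluoromethyl group and is tied to N4 by a triple bond.

And the alkene, `O=C(C(F)(F)F)[CH:9]=[CH2:2]`? It has two ends. C2 is a methylene end with two hydrogens. C9 has one hydrogen and the carbonyl carbon of a ketone, and that carbonyl carbon carries a trifluoromethyl group of its own. So you meet this group on both partners: directly on the reacting atom C7, and one carbon away from the reacting atom C9.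

Which bonds change? Two bonds form. C7-C9 joins the carbon with the trifluoromethyl group to the alkene carbon with the ketone, and N6-C2 joins the methylated nitrogen to the methylene end. C7-N4, a triple bond as drawn, stands as a double bond in the product, and C9-C2 drops to a single bond.

What is new in the product, `C[N:6]1[N:4]=[C:7](C(F)(F)F)[C@H:9](C(=O)C(F)(F)F)[CH2:2]1`? A five-membered ring of N6, N4, C7, C9 and C2, with both formal charges gone, and a stereocentre at C9, which bears the ketone and one hydrogen.

Barriers from the complex of the two partners, in electronic energy, in the gas phase, on geometries optimised at B3LYP-D3(BJ)/def2-SVP. Counted from the separated molecules this step's barrier at B3LYP/def2-SVP is 6.5 kcal/mol: the two first bind to a complex 0.5 kcal/mol below them, and it is from that complex that the climb to the saddle point starts; so the barriers here count from it. One caution: in a basis of this size each partner borrows the other's basis functions once the two are close, which lowers the complex and the transition state by a few kcal/mol against the separated molecules (basis-set superposition). 7.0 kcal/mol at B3LYP/def2-SVP, 4.7 kcal/mol at B3LYP-D3(BJ)/def2-SVP: this step's barrier moves by -2.3 kcal/mol between the two. That move has a median of -2.2 kcal/mol in its class (285 steps computed alike) and runs from -3.2 kcal/mol to -1.2 kcal/mol in eight of ten: this step lies inside that span. In eight of ten or more of these steps the class's median, added to the barrier at B3LYP/def2-SVP, gave the barrier at B3LYP-D3(BJ)/def2-SVP to within 1.0 kcal/mol: on a next step of the class computed alike allow for that much. This step's own sum, 4.8 kcal/mol, misses its barrier at B3LYP-D3(BJ)/def2-SVP by 0.1 kcal/mol: within the allowance; with nothing added the two barriers lie 2.3 kcal/mol apart; this step is itself among the 285 steps counted.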